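Here is the problem as it is set. We are given the fragmentation `C/[C:8](=[C:7](\N)[C:9](=O)O)[N:3](N)N>>C[C:8]#[C:7]N.N[N:3](N)[C:9](=O)O`, and we are asked how high the barrier stands above the reactant and what kind of transition state it has. The convention for the answer comes next. Bond orders (Wiberg, IAO basis) and IAO charges are ours, at B3LYP-D3(BJ)/def2-SVP on the geometries of the RGD1 data set. The saddle point and the energies are that set's own: electronic energies at B3LYP-D3/TZVP in the gas phase, each side as the set optimised it, each molecule on its own. The set assigned the saddle point to this reaction with a trained classifier, and it reports no path followed from it at a DFT level.

We read the drawn structures. In the reactant C8 and C7 share a double bond, C8 carries N3, and C7 carries the acid carbon C9. In the products N3 sits on C9 and the other fragment is an alkyne. So N3-C9 forms, while C9-C7 breaks and N3-C8 breaks. The reacting atoms form a ring of four at the saddle point.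

What would one say from the structures alone? The forecaster reasoned that a four-centre shift of the acid carbon with loss of the alkyne should be geometrically awkward and electronically poorly matched. It reasoned that the amino groups on N3 and on C7 would help only somewhat, so the climb should be costly. The forecaster pictured both breaking bonds as stretched beyond normal single bonds, and it thought C9-C7 would be the more stretched of the two.

Now the energies. For the climb the calculation finds a barrier above the reactant that comes to 70.8 kcal/mol. On that height, the blind forecast of 55.0 kcal/mol for the barrier lies 15.8 kcal/mol under the calculated value. Between the two sides we have a 29.0 kcal/mol reaction energy. For the way back there is a reverse barrier above the separate products that comes to 41.8 kcal/mol.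

How does the ring look at the saddle point? The optimised structure shows lengths of 1.54 Å for N3-C9 and 1.74 Å for C9-C7 and 2.26 Å for N3-C8 at the transition state. For the carbon-carbon bond, the forecast of 2.05 Å for C9-C7 is 0.31 Å longer than the calculated value. The forecast of 1.95 Å for N3-C8 is 0.31 Å shorter than the calculated value. In bond orders, the bond order of N3-C8 at the transition state, 0.23, is smaller than that of C9-C7, 0.58. How far has each bond come? We note that C9-C7 has made 40% of its change in bond order at the transition state, and N3-C8 has made 77% of its change in bond order. For the new bond, N3-C9 has made 71% of its change in bond order. Across the ring, the three forming and breaking bonds have made 63% of their change in bond order on average, and the transition state is late.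

In short: a barrier of 70.8 kcal/mol above the reactant at B3LYP-D3/TZVP; a late transition state.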